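`c1n[c:1](C2CC2)[n:9][n:3][cH:8]1.CC(C)(Br)[C:7]#[CH:5]`

Study notes on this step. Two bonds have to form, C8-C5 and C1-C7, and two have to break, C8-N3 and N9-C1. The reaction as drawn: `c1n[c:1](C2CC2)[n:9][n:3][cH:8]1.CC(C)(Br)[C:7]#[CH:5]>>CC(C)(Br)[c:7]1[c:1](C2CC2)nc[cH:8][cH:5]1.[N:9]#[N:3]`. In the six-membered ring on the left, C1 carries the cyclopropyl group and is bonded to N9 and to another ring nitrogen, and C8 is a ring carbon with one hydrogen, bonded to N3. On the alkyne, C5 is the terminal carbon with its hydrogen, and C7 carries the carbon that holds the bromine and the two methyl groups. N3 and N9 are bonded to each other and leave as dinitrogen. C5 ends up bonded to C8 and C7 to C1, so a new six-membered ring closes with one nitrogen in it, and the cyclopropyl group and the bromine-bearing carbon stand on neighbouring ring atoms.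

As drawn, from left to right, this step is a Diels-Alder reaction of a triazine or pyridazine with an alkyne in which dinitrogen leaves in the same kinetic step. From the saddle point the path followed at this level leads down to the aromatic ring and dinitrogen and passes the bicyclic adduct's geometry without stopping at a minimum.

Things to settle along the path: where the transition state lies, how high it is, and in what order the four bonds move. For everything below, energies are given in electronic energy at B3LYP-D3(BJ)/def2-SVP in the gas phase and a barrier is counted from the complex of the two partners, unless something else is named. Also, by bond order is meant the Wiberg bond order in the IAO basis, by charge the IAO charge.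

Where does the transition state lie on the path? 14% of the stretch of the path in which the bonds change lies before the transition state. How high is the saddle point? The calculation finds a 32.1 kcal/mol barrier at B3LYP-D3(BJ)/def2-SVP in the gas phase, in electronic energy, above the complex of the two partners. Right beside it stands a 35.3 kcal/mol barrier at ωB97M-V/def2-TZVP//B3LYP-D3(BJ)/def2-SVP in the gas phase, in electronic energy, above the complex of the two partners.

Then watch C8-C5 and C1-C7, and the ring bonds C8-N3 and N9-C1: 14% into the stretch of the path in which the bonds change, the electronic energy at B3LYP-D3(BJ)/def2-SVP in the gas phase stands at 32.1 kcal/mol above the complex of the two partners; C8-C5 is 1.94 Å long (bond order 0.47), C1-C7 is 2.63 Å long (0.21), C8-N3 is 1.39 Å long (1.20), N9-C1 is 1.38 Å long (1.25).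

How far have the four bonds moved at the transition state? At the transition state the four forming and breaking bonds stand, on average, at 20% of their change in bond order; under 40% counts as early and over 60% as late, so it is early; the per cent of the stretch measures something else, the place on the way. Which of the two new bonds has come further there? At the transition state, C1-C7 is less advanced than C8-C5. And how does N9-C1 stand against C8-C5? At the transition state, N9-C1 is less advanced than C8-C5.

Do the four bonds change together or one after the other? Along the path C1-C7 lags behind C8-C5, and along the path C8-N3 lags behind C1-C7. Along the path C8-N3 and N9-C1 change together. And by what point of the stretch has each bond covered half of its change? C8-C5 has made half of its change by 21% of the stretch of the path in which the bonds change, and C1-C7 has made half of its change by 39% of that stretch. C8-N3 has made half of its change by 67% of that stretch, and N9-C1 has made half of its change by 68% of that stretch. The path runs in two stages through a single transition state, with no minimum between them.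

Turn to C8-N3 and N9-C1 now: 76% into the stretch of the path in which the bonds change, the electronic energy at B3LYP-D3(BJ)/def2-SVP in the gas phase stands at 16.1 kcal/mol below the complex of the two partners; C8-C5 is 1.46 Å long (bond order 1.14), C1-C7 is 1.52 Å long (1.07), C8-N3 is 1.80 Å long (0.55), N9-C1 is 1.82 Å long (0.53).

At 76% of that stretch the path is not yet at its end: the energy there lies 70.3 kcal/mol above the minimum at the product end of the path. The calculation puts the whole step at a -86.4 kcal/mol reaction energy at B3LYP-D3(BJ)/def2-SVP in the gas phase, in electronic energy, between the minima at the two ends of the path.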